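Which of the four ways of joining these two molecules has the lowest barrier? Let us begin with what the drawing tells you. The diene is `Br[C:2]([CH:7]=[CH2:6])=[CH2:9]`: bromine sits on the inner carbon C2, which is double-bonded to the end carbon C9, and C2 is joined through C7 to the second end carbon, C6. The dienophile is `O=[N+]([O-])/[CH:1]=[CH:5]/C(F)(F)F`: C1 carries the nitro group, C5 carries the trifluoromethyl group, and the two groups stand trans across C1-C5.

Each end of the diene must bond to one carbon of the dienophile, and that is the fork. In the para paths, C6-C1 and C9-C5 form, giving `O=[N+]([O-])[C@H:1]1[CH2:6][CH:7]=[C:2](Br)[CH2:9][C@@H:5]1C(F)(F)F`, where C6 and C7 lie between the nitro carbon C1 and the bromine carbon C2. In the meta paths, C6-C5 and C9-C1 form, giving `O=[N+]([O-])[C@H:1]1[CH2:9][C:2](Br)=[CH:7][CH2:6][C@@H:5]1C(F)(F)F`, where C9 alone lies between C1 and C2. Each pair comes in two forms named exo and endo, with nitro as the reference group. That makes four paths: exo para, endo para, exo meta and endo meta. In all four, the reacting atoms form a ring of six atoms. C7-C2 rises to a double bond, and each of C6-C7, C2-C9 and C1-C5 drops to a single bond.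

Now for a blind forecast made from the structures alone. The forecaster reasoned that the diene would donate electron density into the dienophile. It expected C5, the carbon beta to the nitro group, to be the most electrophilic site. It thought that bromine on C2 would build up nucleophilic character mostly on C9. The forecaster judged that the best match would pair C9 with C5 and C6 with C1, the para arrangement. It expected the nitro group to interact favourably with the diene when endo. The forecaster expected that endo would lie below exo for each regiochemistry, and it expected that this gap would exceed the regiochemical one. It expected that both para paths would come first, then the meta paths in the same order.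

The setting, unless another is named: electronic energy, ωB97M-V/def2-TZVP//B3LYP-D3(BJ)/def2-SVP, the gas phase, with a barrier measured from the separated molecules. As to the sequence of the four paths, the blind forecast that the barriers would rise in the order the endo para path, the exo para path, the endo meta path and the exo meta path stays open: the calculation does not settle it: in rising order of the barrier in electronic energy above the separated molecules at ωB97M-V/def2-TZVP//B3LYP-D3(BJ)/def2-SVP in the gas phase: the endo para path, 12.7 kcal/mol, and the exo meta path, 12.7 kcal/mol, and the exo para path, 12.9 kcal/mol, and the endo meta path, 13.1 kcal/mol, about the same.

Set the endo para path beside the exo meta path: the barrier in electronic energy above the separated molecules at ωB97M-V/def2-TZVP//B3LYP-D3(BJ)/def2-SVP in the gas phase of the exo meta path and that of the endo para path lie 0.0 kcal/mol apart, which counts as about the same. The endo para path and the exo meta path lie too close to name a winner. Now take the para pair: the barrier in electronic energy above the separated molecules at ωB97M-V/def2-TZVP//B3LYP-D3(BJ)/def2-SVP in the gas phase of the endo para path and that of the exo para path lie 0.2 kcal/mol apart, which counts as about the same. The two endo paths come next: the barrier in electronic energy above the separated molecules at ωB97M-V/def2-TZVP//B3LYP-D3(BJ)/def2-SVP in the gas phase of the endo meta path and that of the endo para path lie 0.4 kcal/mol apart, which counts as about the same. Across all four paths, the calculation has a range of 0.4 kcal/mol between the lowest and the highest value of the barrier in electronic energy above the separated molecules at ωB97M-V/def2-TZVP//B3LYP-D3(BJ)/def2-SVP in the gas phase in the series.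

How far have the new bonds come at these saddle points? By bond order is meant the Wiberg bond order in the IAO basis, by charge the IAO charge, at B3LYP-D3(BJ)/def2-SVP. In the calculation, the transition state is early in all four paths. Start with the para pair. C9-C5 at the transition state of the exo para path, 2.15 Å, is shorter than C6-C1, 2.46 Å, and C9-C5 is further along than C6-C1 at the transition state of the exo para path. C6-C1 at the transition state of the endo para path, 2.40 Å, is longer than C9-C5, 2.21 Å. Now the meta pair, where C6-C5 and C9-C1 form. C6-C5 at the transition state of the exo meta path, 2.20 Å, is shorter than C9-C1, 2.39 Å. C6-C5 at the transition state of the endo meta path, 2.26 Å, is shorter than C9-C1, 2.32 Å.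

A second set of barriers comes from the calculation that supplied the geometries. For comparison, the calculation has a 4.8 kcal/mol barrier in electronic energy above the separated molecules at B3LYP-D3(BJ)/def2-SVP in the gas phase on the exo para path. Alongside stands a 5.0 kcal/mol barrier in electronic energy above the separated molecules at B3LYP-D3(BJ)/def2-SVP in the gas phase on the endo para path. Next comes a 5.2 kcal/mol barrier in electronic energy above the separated molecules at B3LYP-D3(BJ)/def2-SVP in the gas phase on the exo meta path. Then comes a 5.5 kcal/mol barrier in electronic energy above the separated molecules at B3LYP-D3(BJ)/def2-SVP in the gas phase on the endo meta path.

Finally, the products. In rising order of the reaction energy in electronic energy between the separate, relaxed molecules of the two sides at ωB97M-V/def2-TZVP//B3LYP-D3(BJ)/def2-SVP in the gas phase: the endo para path, -55.2 kcal/mol, and the exo para path, -55.2 kcal/mol, and the endo meta path, -55.0 kcal/mol, and the exo meta path, -55.0 kcal/mol, about the same.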